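What would a forecaster make of `CC(=CCC[C@]([NH2+:5][C@:7](Oc1ccccc1)([O-:8])C)([C@H]1CC=C(C)CC1)C)C.c1c[nH:3][c:10](cc1)=[O:9]>>C1[C@@H](CCC(C)=C1)[C@](C)(CCC=C(C)C)[NH:5][C@@:7]([OH:8])(Oc1ccccc1)C.[c:10]1(cccc[n:3]1)[OH:9]`? The forecaster reasoned that the charges on N5 and O8 should be severely destabilised in the gas phase. It argued that the substrate should therefore be shallow and high in energy. The forecaster reasoned that neutralising those charges would release much energy even after paying for the tautomer change in the pyridone. It concluded that the step should be strongly downhill with a barrier to match. The forecaster reasoned that so exergonic a step should have a transition state early for the ammonium proton. N5-H5 should then be only moderately stretched. H5-O9 should remain long and short of a formed hydroxyl bond.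

In kind, the step is a proton relay by way of 2-pyridone which converts a zwitterionic tetrahedral adduct into the neutral form.

What can the structures alone settle? In the substrate N5 bears a formal positive charge and two hydrogens, one of them H5, and O8 bears a formal negative charge. N5 and O8 are both bonded to C7, which also carries a methyl group and a phenoxy group. The pyridone is a six-membered ring with H3 on N3 and O9 on C10. Two bonds must form, O8-H3 and H5-O9, and two must break, N5-H5 and N3-H3. In the products N5 and O8 are formally neutral, and the ring carries a hydroxyl group at C10.

The structures give no height for the barrier, and an energy means little until its convention is fixed. The measure is gas-phase electronic energy, from the minimum at the start of the path; at the start of the path the molecules form a single complex. The energies and geometries come from a neural network potential, OrbMol v2. The calculation finds a barrier of 4.4 kcal/mol. The blind guess of 3.0 kcal/mol for the barrier lay 1.4 kcal/mol too low. The barrier starts from a single conformer and arrangement of the partners, and a lower one is not ruled out.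

How much separates the two sides? This step has a reaction energy of -2.5 kcal/mol, from start to end of the path, where the products stay together as one complex. At this level, and from complex to complex, the step is less downhill than the forecaster expected.

The next thing to know is where the atoms stand at the saddle point. Wiberg bond orders were computed with GFN2-xTB. Take H3, between N3 and O8. N3 holds it at an N3-H3 distance of 1.05 Å at the start of the path. The saddle point has N3-H3 at 1.35 Å at the saddle point and an O8-H3 distance of 1.15 Å at the saddle. On the far side stands an O8-H3 distance of 0.99 Å at the path's end. How much bonding do those two contacts carry? They show a bond order of 0.35 for N3-H3 in the transition structure and a bond order of 0.51 for O8-H3.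

And the heavy atoms? C7 carries a bond order of 1.16 for C7-O8 and a bond order of 0.82 for N5-C7. The pyridone oxygen shows a bond order of 1.39 for O9-C10.

Now H5, whose two distances have yet to be checked. N5 holds it at an N5-H5 distance of 1.04 Å at the reactant end of the path. The saddle point shows N5-H5 measuring 1.09 Å in the transition state. The guess of 1.14 Å for N5-H5 ended up 0.05 Å too long. What bonding is left in that contact? The calculation gives a bond order of 0.73 for N5-H5.

The contact between the ring oxygen and H5 comes next, with a bond order of 0.16 for H5-O9. The hydroxyl group on the far side has H5-O9 at 0.99 Å at the product end of the path. The saddle point has H5-O9 at 1.54 Å in the transition state. The forecast of 1.42 Å for H5-O9 lay 0.12 Å too short. The potential approximates ωB97M-V/def2-TZVPD. The energy of the saddle point was lowered by three tenths of a kcal/mol, to agree with DFT on steps of this kind. Zero-point energy is left out of the electronic energies, and a hydrogen moves in this step.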